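What the forecaster could see was a pair of drawn structures, the bonds that change, and the method; what it could not see was any energy, length or bond order from the calculation. The reactant is the open chain `C[C:1](C)=[N:3]N[CH:9]=[O:6]`, in which a carbon-nitrogen double bond carrying two methyl groups on C1 is linked through a second nitrogen to a formyl group. The product is the bicycle `C[C:1]1(C)[O:6][CH:9]2N[N:3]21`. Two bonds are made: C9-N3 forms and C1-O6 forms. With them C9-O6 drops to a single bond, and C1-N3 drops to a single bond. The four reacting atoms make up a ring of four at the transition state.

From these drawings the forecaster reasoned that nothing in the molecule would help the transition state. It reasoned that the product should give up the conjugation between the two double bonds and should confine the new single bonds in small rings, with two nitrogen lone pairs side by side. A closure of this type was expected to lack orbital assistance, and the barrier was therefore expected to be very high. The forecaster thought that the lone pair on N3 would attack the formyl carbon C9 as the leading event, while O6 would reach C1 afterwards. In the forecaster's view the two methyl groups should make C1 a poor electrophile, so that the oxygen contact would still be the longer of the two at the saddle point. The forecaster argued that a product lying high above the reactant should pull the transition state toward itself, and it expected both forming bonds to be fairly short there already.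

The geometry comes before the energies. The calculation locates a saddle point with lengths of 1.54 Å for C9-N3 and 2.10 Å for C1-O6 at the transition state, characterised by a single imaginary frequency of 634i cm-1. For reference, the closed bicycle has C9-N3 measuring 1.44 Å at the product end of the path and C1-O6 measuring 1.47 Å. A convention is needed for how far each bond has come: by bond order is meant the Wiberg bond order in the IAO basis, by charge the IAO charge, at B3LYP-D3(BJ)/def2-SVP. According to the calculation, the bond order of C1-O6 at the transition state, 0.33, is smaller than that of C9-N3, 0.72. Expressed as progress, C9-N3 has made 75% of its change in bond order at the transition state, whereas C1-O6 has made 36% of its change in bond order. The two bonds that give up double-bond character show a C9-O6 bond order of 1.29 and a C1-N3 bond order of 1.23. As for the sequence, along the path C1-O6 lags behind C9-N3, and the path has a single stage. The calculation also gives a synchronicity of 0.65 at the transition state. In the motion across the saddle point, C1-O6 makes up 76% of the stretching of the two forming bonds in the imaginary mode.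

The charges describe the same four atoms. The calculation assigns O6 with a charge of -0.46 e at the reactant end of the path and C1 with a charge of 0.20 e. At the saddle point it finds O6 with a charge of -0.57 e at the transition state and C1 with a charge of 0.36 e.

The question of height remains, and here energies are given in electronic energy at ωB97M-V/def2-TZVP//B3LYP-D3(BJ)/def2-SVP in the gas phase, unless something else is named, and a barrier is counted from the minimum at the reactant end of the path. The calculation gives a barrier of 70.8 kcal/mol in electronic energy above the minimum at the reactant end of the path at ωB97M-V/def2-TZVP//B3LYP-D3(BJ)/def2-SVP in the gas phase. How much this depends on the functional can be stated for the same structure: on this one geometry the barrier in electronic energy above the minimum at the reactant end of the path in the gas phase comes to 76.4 kcal/mol at B3LYP-D3(BJ)/def2-SVP, 73.0 kcal/mol at M06-2X/def2-TZVP and 70.8 kcal/mol at ωB97M-V/def2-TZVP. For the step as a whole the calculation gives a reaction energy of 42.3 kcal/mol in electronic energy between the minima at the two ends of the path at ωB97M-V/def2-TZVP//B3LYP-D3(BJ)/def2-SVP in the gas phase.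

The guesses can now be taken one at a time. On the height: the blind forecast of 62.0 kcal/mol for the barrier in electronic energy above the minimum at the reactant end of the path at ωB97M-V/def2-TZVP//B3LYP-D3(BJ)/def2-SVP in the gas phase came out 8.8 kcal/mol too low. On the nitrogen contact: the blind forecast of 1.70 Å for C9-N3 at the transition state came out 0.16 Å too long. On the oxygen contact: the forecast of 1.95 Å for C1-O6 came out 0.15 Å too short, which counts as a hit. On the position of the saddle point along the path: the blind forecast that the transition state would be late does not hold: this is a central transition state.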